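`CC(C)(C)O[C:3](=[CH2:9])[CH2:2][Se@@:4](C)=[O:5]>>CC(C)(C)O[C:3]([CH2:9][O:5][Se:4]C)=[CH2:2]`

`CC(C)(C)OC(=O)[C:3](=[CH2:9])[CH2:2][Se@@:4](C)=[O:5]>>CC(C)(C)OC(=O)[C:3]([CH2:9][O:5][Se:4]C)=[CH2:2]`

The pair shown is made of two reactions of a single class: each time, from left to right as drawn, a [2,3]-sigmatropic rearrangement of an allylic sulfoxide or selenoxide (the Mislow-Evans type).

One change between the two structures: the group on C3. The tert-butoxy member carries a tert-butoxy group there, attached through its ether oxygen; the tert-butoxycarbonyl member carries a tert-butoxycarbonyl group, attached through its carbonyl carbon. The bond changes are common to both members, so I write them once. Left-hand side: C3 is double-bonded to the terminal methylene C9 and single-bonded to the methylene C2; C2 is bonded to Se4, and Se4 bears a methyl group and O5, drawn with a double bond. Right-hand side: an isomer in which C2, C3, C9, O5 and Se4 are linked in that order, with C2 now the terminal methylene. New on the right-hand side is C9-O5, which forms; gone is C2-Se4, which breaks. C3-C2 rises to a double bond, and C9-C3 and Se4-O5 each drop to a single bond. Where the group sits, on both sides: on C3, an atom whose bonds change, and next to C2, which loses Se4, and C9, which takes O5. On the left-hand side Se4 is two bonds from C3; on the right-hand side O5 is two bonds from C3.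

Only the kind of energy changes; level and medium stay B3LYP-D3(BJ)/def2-SVP and the gas phase; lower means more negative or less positive, and a lower member is named only where the two differ by more than 1.0 kcal/mol; the four numbers rest on the structures optimised at B3LYP-D3(BJ)/def2-SVP, on which the harmonic frequencies are computed at the same level; either member's reaction energy is a difference between the reactant and the product, each at its lowest located minimum: right-hand side less left-hand side; in the free energies the temperature is 298.15 K and each molecule is an ideal gas at 1 atm.

The reaction energies in electronic energy are -16.8 kcal/mol (the tert-butoxy member) and -15.6 kcal/mol (the tert-butoxycarbonyl member); the two differ by 1.2 kcal/mol, with the tert-butoxy member the lower.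

The tert-butoxy member's reaction energy in free energy amounts to -16.3 kcal/mol, the tert-butoxycarbonyl member's to -15.1 kcal/mol; the difference comes to 1.2 kcal/mol, and the lower value belongs to the tert-butoxy member.

On paper, the tert-butoxycarbonyl member's reaction forwards and the tert-butoxy member's backwards add up to an exchange, whose energy is the tert-butoxycarbonyl member's reaction energy less the tert-butoxy member's.

The tert-butoxy member's reaction energy shifts by +0.5 kcal/mol between electronic energy and free energy; the tert-butoxycarbonyl member's shifts by +0.5 kcal/mol: the difference stays at +1.2 kcal/mol, the same to the tenth.

From 59 reactions of this class 66 pairs were formed and counted: a pair's difference changes by a median of 0.5 kcal/mol, against 0.5 kcal/mol for a reaction energy alone, both as sizes; in eight pairs out of ten the change is 0.9 kcal/mol or less; of 39 pairs with a lower member in electronic energy, that member is still the lower in free energy in 33, the other one in none, and the call is too close in 6; this pair is one of the pairs counted for the class.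

On a further pair from this class, the difference in electronic energy is kept as the estimate in free energy, with 0.9 kcal/mol either way covering eight cases out of ten; the ranking is kept in 33 of 39 ranked pairs; here the difference is no steadier than a single reaction energy, whose median shift is 0.5 kcal/mol against 0.5 kcal/mol; what is measured is the change of the kind of energy, not the error of the harmonic treatment.

The rule holds exactly here: the difference is the same to the tenth at both settings; the ranking is the same both times: the tert-butoxy member lies lower in electronic energy and in free energy.

How often such an estimate holds was counted on some computed cases of the class; for further cases it may hold less often.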